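`O=[N+]([O-])c1ccc(/[CH:9]=[CH:1]/[CH2:2][S:3][C:7]#[N:6])cc1`

Six atoms make up the ring in which the bonds change: C9, C1, C2, S3, C7 and N6. In the reactant, `O=[N+]([O-])c1ccc(/[CH:9]=[CH:1]/[CH2:2][S:3][C:7]#[N:6])cc1`, these atoms lie along an open chain. C9 carries the benzene ring with its nitro group and is doubly bonded to C1. C2 is a methylene carbon joined to the sulfur atom S3, and S3 bears the cyano group, in which C7 is triply bonded to N6. In the product, `O=[N+]([O-])c1ccc([C@H:9]([N:6]=[C:7]=[S:3])[CH:1]=[CH2:2])cc1`, the same benzene ring stands on C9, but C9 now holds N6 of an isothiocyanate group, and C1 and C2 share a double bond with a methylene end.

As drawn, from left to right, this step is a [3,3]-sigmatropic rearrangement of an allylic cyanate or thiocyanate to an isocyanate or isothiocyanate.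

A drawing of the two ends says nothing yet about the way between them, so what has to be known? The structures do allow some bookkeeping. N6-C9 forms and S3-C2 breaks. C1-C9 drops to a single bond and C2-C1 rises to a double bond. C7-S3 rises to a double bond, and N6-C7 drops to a double bond. Three matters stay open. Where on the path does the transition state lie? How high is the barrier? And do N6-C9 and S3-C2 change together, or one after the other? Each of these needs a number, and a number needs its terms. What follows is electronic energy at B3LYP-D3(BJ)/def2-SVP in the gas phase wherever nothing else is named, with each barrier counted from the minimum at the reactant end of the path. The charges are IAO charges and the bond orders are of Wiberg's kind, in the IAO basis.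

The sceptic's habit is to ask where the atoms stand at each place, and two distances deserve the attention here: N6 to C9, and S3 to C2. 2% into the stretch of the path in which the bonds change, the electronic energy at B3LYP-D3(BJ)/def2-SVP in the gas phase stands at 5.9 kcal/mol above the minimum at the reactant end of the path; N6-C9 is 2.74 Å long (bond order 0.02), S3-C2 is 2.01 Å long (0.82).

The next place to inspect is the top of the climb, and its position comes ahead of its height. Where is it? The transition state lies at 53% of the stretch of the path in which the bonds change, and judged by how far the bond changes have come, the transition state is central. The same two distances need checking at that spot. 53% into the stretch of the path in which the bonds change, the electronic energy at B3LYP-D3(BJ)/def2-SVP in the gas phase stands at 18.8 kcal/mol above the minimum at the reactant end of the path; N6-C9 is 2.10 Å long (bond order 0.33), S3-C2 is 2.79 Å long (0.22).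

How high is the barrier, then, and does the answer depend on the method used? The step has an 18.8 kcal/mol barrier in electronic energy above the minimum at the reactant end of the path at B3LYP-D3(BJ)/def2-SVP in the gas phase, and beside it stands a 27.3 kcal/mol barrier in electronic energy above the minimum at the reactant end of the path at ωB97M-V/def2-TZVP//B3LYP-D3(BJ)/def2-SVP in the gas phase.

That leaves the sequence, which no single geometry can settle. Do the two bonds move as one? Along the path S3-C2 changes before N6-C9. How wide is the gap between them along the path? S3-C2 is half changed at 32% of the stretch of the path in which the bonds change, and N6-C9 is half changed at 62% of that stretch. And what is their standing at the saddle point? At the transition state, S3-C2 is further along than N6-C9.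

One more doubt deserves a test: does anything stop on the way, with an intermediate between the two ends? The path has a single stage.

The far side of the stretch remains to be looked at, with the same two distances in view. 98% into the stretch of the path in which the bonds change, the electronic energy at B3LYP-D3(BJ)/def2-SVP in the gas phase stands at 4.1 kcal/mol above the minimum at the reactant end of the path; N6-C9 is 1.50 Å long (bond order 0.89), S3-C2 is 3.30 Å long (0.02). At 98% of that stretch the path is not yet at its end: the energy there lies 10.0 kcal/mol above the minimum at the product end of the path. The whole step has a reaction energy in electronic energy between the minima at the two ends of the path at B3LYP-D3(BJ)/def2-SVP in the gas phase that comes to -5.9 kcal/mol. For steps of this kind the more reliable ωB97M-V/def2-TZVP puts the reaction energy about 6 kcal/mol higher than B3LYP-D3(BJ)/def2-SVP does, which would make it about 0 kcal/mol for this step.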